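Note to self on this pair. Start from the drawing, hydroxymethyl member first: `Cl[C:1]#[N+:4][N-:8]c1ccccc1.OC[C:6]#[CH:3]>>OC[c:6]1[c:1](Cl)[n:4][n:8](-c2ccccc2)[cH:3]1`. The methyl member is the same reaction with one group swapped: `Cl[C:1]#[N+:4][N-:8]c1ccccc1.C[C:6]#[CH:3]>>C[c:6]1[c:1](Cl)[n:4][n:8](-c2ccccc2)[cH:3]1`.

Look at what sits where. C1 carries the chlorine and is bonded to N4, and N4 is bonded to N8, which carries the phenyl ring. On the alkyne, C3 is the terminal carbon with its hydrogen, and C6 is the carbon that carries the one group that differs. Two bonds form, C1-C6 and N8-C3, and a ring of five atoms closes: C1, N4, N8, C3, C6. The varied group stands directly on C6, an atom that gains a bond. In the hydroxymethyl member the oxygen sits on the carbon joined to C6; in the methyl member that carbon has hydrogens instead.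

Before any energy: what would this swap do to the barrier? The forecaster reasoned that two saturated carbon groups on C6 would act on the triple bond in much the same way. It thought the hydroxyl would pull mildly on the alkyne through the bonds, but it judged that pull too small to fix a direction. The forecaster pictured the hydroxyl reaching toward N4 or the chlorine on C1 at the transition state. It expected that weak contact to help the transition state slightly, since separated molecules would offer the hydroxyl nothing to touch. It assumed the two groups would need equal room at C6. The forecaster concluded that the two barriers would come out about the same, with a small edge to the hydroxymethyl member.

Energies now. Unless the sentence names something else, read every energy as electronic energy at ωB97M-V/def2-TZVP on geometries from B3LYP-D3(BJ)/def2-SVP in the gas phase and every barrier as measured from the separated molecules. The blind forecast that the two barriers would come out about the same does not hold: the barrier in electronic energy above the separated molecules at ωB97M-V/def2-TZVP//B3LYP-D3(BJ)/def2-SVP in the gas phase for the hydroxymethyl member, 4.3 kcal/mol, is lower than that for the methyl member, 6.6 kcal/mol. On the size of the difference, the blind forecast of 0.5 kcal/mol for the gap between the two barriers in electronic energy above the separated molecules at ωB97M-V/def2-TZVP//B3LYP-D3(BJ)/def2-SVP in the gas phase came out 1.8 kcal/mol too small. From one member to the other in the calculation, the barrier in electronic energy above the separated molecules at ωB97M-V/def2-TZVP//B3LYP-D3(BJ)/def2-SVP in the gas phase of the hydroxymethyl member lies 2.3 kcal/mol below that of the methyl member.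

Next, the two transition states, each with its reacting atoms in a ring of five. By bond order is meant the Wiberg bond order in the IAO basis, by charge the IAO charge, at B3LYP-D3(BJ)/def2-SVP. The swap sits on C6. C1-C6 ends on that atom and N8-C3 on its neighbour C3: how far has each come in each member? C1-C6 and N8-C3 are about equally far along at the transition state of the hydroxymethyl member, and at the transition state of the methyl member, C1-C6 and N8-C3 are about equally far along. Placed on the whole path, the transition state is early in both members.

Now the atom that carries the swap. The charge on C6 at the transition state of the methyl member, -0.02 e, is more positive than that at the transition state of the hydroxymethyl member, -0.06 e. For the rest, the two members are about the same in the mean share of their change in bond order that the two forming bonds have made, the charge on C1, the charge on N8, the charge on C3 and the synchronicity, all at the transition state.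

The step ends at the finished ring, with the chlorine still on C1 and the phenyl still on N8. Comparing the two ends of the step, the reaction energy in electronic energy between the separate, relaxed molecules of the two sides at ωB97M-V/def2-TZVP//B3LYP-D3(BJ)/def2-SVP in the gas phase for the methyl member, -115.5 kcal/mol, is higher than that for the hydroxymethyl member, -117.7 kcal/mol. A second pair of barriers belongs beside the first: the barrier in electronic energy above the separated molecules at B3LYP-D3(BJ)/def2-SVP in the gas phase for the hydroxymethyl member, 0.4 kcal/mol, is lower than that for the methyl member, 2.6 kcal/mol.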